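`Br[c:2]1[cH:6][cH:4]o[cH:3]1.C/[CH:9]=[CH:5]/C#N>>C[C@@H:9]1[C@@H:3]2O[C@@H:4]([CH:6]=[C:2]2Br)[C@H:5]1C#N`

`Br[c:2]1[cH:6][cH:4]o[cH:3]1.C/[CH:9]=[CH:5]/[N+](=O)[O-]>>C[C@H:9]1[C@H:3]2O[C@H:4]([CH:6]=[C:2]2Br)[C@@H:5]1[N+](=O)[O-]`

Each of the two reactions drawn here, read from left to right, is a Diels-Alder reaction.

The cyano member and the nitro member start from the same furan, a five-membered ring of four carbons and one oxygen, with a bromine on C2. The ring oxygen sits between C3 and C4, and C6 lies between C2 and C4. The partner in each case is an alkene, drawn trans across C5-C9, with a methyl group on C9. Two bonds form, the same two in both members: C4-C5 and C3-C9. No bond breaks. In the furan, C2-C3 drops to a single bond, C4-C6 drops to a single bond and C6-C2 rises to a double bond. In the alkene, C5-C9 drops to a single bond. The one group that is changed sits on C5: the cyano member carries a cyano group there, the nitro member a nitro group. C5 is itself a reacting atom, one end of the new C4-C5 bond, and the group stands directly on it. Each product is a bicyclic ether: a six-membered carbon ring of C3, C2, C6, C4, C5 and C9, with the oxygen bridging C3 and C4. The bromine stays on C2, now part of the C6-C2 double bond, C9 keeps its methyl group, and C5 keeps its cyano or nitro group.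

Every barrier below is an electronic energy at B3LYP-D3(BJ)/def2-SVP; a barrier means, for both members, the height above the separated molecules; a gap is called only where it is larger than 1.0 kcal/mol; each structure is the one optimised in the gas phase, with the solvent model added by a single-point calculation.

The cyano member comes to a barrier of 16.5 kcal/mol in the gas phase, the nitro member to one of 12.9 kcal/mol, a gap of 3.6 kcal/mol with the nitro member as the lower.

In a conductor-like polarizable continuum model of toluene the barrier is 16.6 kcal/mol for the cyano member and 12.7 kcal/mol for the nitro member; between the two lies a gap of 3.9 kcal/mol, the nitro member being the lower.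

With the change of medium the cyano member's barrier moves by +0.1 kcal/mol and the nitro member's by -0.2 kcal/mol; the gap between the two, counted as the nitro member's barrier less the cyano member's, changes from -3.6 kcal/mol to -3.9 kcal/mol, by 0.3 kcal/mol.

Among 3,493 counted pairs that 3,736 reactions of the class form, by size, the median move is 0.4 kcal/mol for a barrier and 0.2 kcal/mol for a gap, and eight gaps of ten move by 0.5 kcal/mol or less; the order that is called in the gas phase, in 2,041 pairs, stands in the conductor-like model of toluene in 1,891, is turned round in none and is too close to call in 150; this pair is among those counted.

When a further pair of the class is taken up, the gap in the gas phase carries over to the conductor-like model of toluene as it is, within 0.5 kcal/mol in eight cases of ten; a barrier by itself moves by 0.4 kcal/mol in the median, at least twice as far as a gap (0.2 kcal/mol); these numbers leave aside how near the continuum model comes to the truth.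

Worked on this pair: a move of 0.3 kcal/mol, within the allowance of 0.5 kcal/mol; the pair's order holds: the nitro member has the lower barrier in the gas phase and in the conductor-like model of toluene.

How often such an estimate holds was counted on some computed cases of the class; for further cases it may hold less often.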